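Given `c1ccc([C:5]#[N+:6][CH2-:9])cc1.CC[C:7]#[CH:3]>>CC[C:7]1=[CH:3][CH2:9][N:6]=[C:5]1c1ccccc1`, the forecaster's first thought would be of a bent dipole from C5 through N6 to C9 that should add across a terminal triple bond. As drawn, from left to right, this step is a 1,3-dipolar cycloaddition of a nitrile ylide to an alkyne. Partner A is `[CH2-:9][N+:6]#[C:5]c1ccccc1`, which bears C5, N6 and C9, and partner B is `[CH:3]#[C:7]CC`, which bears C3 and C7. As drawn, C5 bears the phenyl group, N6 carries a formal positive charge and C9 a formal negative charge. In the other partner, C7 bears the ethyl group and C3 is the terminal carbon. Two bonds form, C5-C7 and C9-C3. The product holds a five-membered ring with one double bond between C5 and N6 and another between C7 and C3.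

The forecaster reasoned that C9 should carry the excess electron density and be the most nucleophilic site, but it probably mistook the nucleophilic end, which in such a nitrile ylide is usually the nitrile carbon, C5. On the same probably mistaken premise, it reasoned that C5 beside the cationic nitrogen should be the electrophilic site. The forecaster judged C3 to be the more exposed end of the alkyne. It reasoned that the ethyl group on C7 should push a little electron density toward C3. The forecaster inferred that C9 should attack C3 preferentially and that the ring closure should be noticeably asynchronous. It reasoned that the ethyl group on C7 would get in the way of the phenyl-bearing carbon. The forecaster concluded that C9-C3 should be clearly shorter than C5-C7 at the transition state.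

The forecaster judged nitrile ylides to be high-energy dipoles with a small gap to the alkyne orbitals. It reasoned that this should keep the barrier down even on an alkyne with no activating group. The forecaster expected the trade of two pi bonds for two sigma bonds to make the step strongly exergonic, and it inferred an early transition state with both forming bonds still long.

For the energies that follow, unless the sentence names something else, read every energy as free energy (harmonic, 1 atm) at ωB97M-V/def2-TZVP on geometries from B3LYP-D3(BJ)/def2-SVP in the gas phase and every barrier as measured from the complex of the two partners. The frontier orbitals open the account. Partner A has the HOMO of partner A at -5.4 eV at B3LYP-D3(BJ)/def2-SVP and the LUMO of partner A at -1.6 eV at B3LYP-D3(BJ)/def2-SVP. Partner B has the HOMO of partner B at -7.3 eV at B3LYP-D3(BJ)/def2-SVP and the LUMO of partner B at 1.0 eV at B3LYP-D3(BJ)/def2-SVP. Pairing the orbitals across the two molecules, the gap from the HOMO of partner A to the LUMO of partner B at B3LYP-D3(BJ)/def2-SVP, 6.5 eV, is larger than the gap from the HOMO of partner B to the LUMO of partner A at B3LYP-D3(BJ)/def2-SVP, 5.7 eV.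

Along the reaction coordinate, the path runs in one stage. The optimised saddle point has C5-C7 measuring 2.49 Å at the transition state, and the forecast of 2.55 Å for C5-C7 is 0.06 Å longer than the calculated value and counts as a hit. The methylene end comes into view with C9-C3 measuring 2.44 Å. The forecast of 2.20 Å for C9-C3 is 0.24 Å shorter than the calculated value. Side by side, C9-C3 at the transition state, 2.44 Å, is shorter than C5-C7, 2.49 Å. The ring of the product has C5-C7 measuring 1.50 Å at the product end of the path and C9-C3 measuring 1.50 Å.

Bonding at the saddle point is the next question, and the bond orders are of Wiberg's kind, in the IAO basis and the charges are IAO charges, at B3LYP-D3(BJ)/def2-SVP. For the two new links, the bond order of C5-C7 at the transition state, 0.20, and that of C9-C3, 0.22, are about the same. Within the old framework the structure has a C7-C3 bond order of 2.64 at the transition state and a C9-N6 bond order of 1.48. How far have the new links come? C5-C7 has made 19% of its change in bond order, and C9-C3 has made 21% of its change in bond order. At the transition state, C9-C3 and C5-C7 are about equally far along. On average the two forming bonds stand at 20% of their change in bond order at the transition state, and the blind forecast that the transition state would be early holds: the saddle point is early.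

The energy of the step remains. Between its two ends the path carries a -79.7 kcal/mol reaction energy between the minima at the two ends of the path, in free energy (harmonic, 1 atm) at ωB97M-V/def2-TZVP//B3LYP-D3(BJ)/def2-SVP in the gas phase. On the cost of reshaping the partners, the electronic distortion energy of partner A at B3LYP-D3(BJ)/def2-SVP in the gas phase, 10.1 kcal/mol, is larger than that of partner B, 7.1 kcal/mol. The 10.1 kcal/mol of electronic energy to distort partner A, the 7.1 kcal/mol of electronic energy to distort partner B and the electronic interaction energy of -10.8 kcal/mol between them add up to the barrier of 6.4 kcal/mol in electronic energy above the separated molecules at B3LYP-D3(BJ)/def2-SVP in the gas phase. The climb comes out as a 16.3 kcal/mol barrier above the complex of the two partners, in free energy (harmonic, 1 atm) at ωB97M-V/def2-TZVP//B3LYP-D3(BJ)/def2-SVP in the gas phase. The blind forecast of 17.0 kcal/mol for the barrier in free energy (harmonic, 1 atm) above the complex of the two partners at ωB97M-V/def2-TZVP//B3LYP-D3(BJ)/def2-SVP in the gas phase lies 0.7 kcal/mol over the calculated value and counts as a hit.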